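How high is the barrier here? I turn to the drawing of a hydroxy ketone and an iridium hydride complex: `O[C@@H](/C=C/c1ccccc1)C[C:6](CCc1ccccc1)=[O:1].[IrH+:3]<-1<-2<-3<-45(<-[NH2:4]CC[N:7]5S(=O)(c5ccc(C)cc5)=O)<-[c]5(C)[c]1(C)[c-]2(C)[c]3([c]54C)C>>O[C@@H](/C=C/c1ccccc1)C[C@H:6](CCc1ccccc1)[OH:1].[Ir+:3]<-1<-2<-3<-45(<-[c]6(C)[c]4([c]3(C)[c-]1([c]26C)C)C)[NH:4]CC[N:7]5S(c1ccc(C)cc1)(=O)=O`. The step is the reduction of a carbonyl group by an iridium hydride and the amine bound beside it. As drawn, C6-H3 and O1-H4 form, and Ir3-H3 and N4-H4 break. The neural network potential OrbMol v2 provided energies and coordinates. I read the metal next. H3 sits on Ir3, and H4 sits on N4. In the starting complex Ir3 bears pentamethylcyclopentadienyl and a tosylated ethylenediamine. An arrow in the drawing shows a ligand atom that lends electrons to the metal, and neighbouring carbons with arrows are held side-on as one unit. The charges drawn on the metal and on its ring cancel, and the complex is neutral. Then I read the ketone. C6 carries O1 between a phenylethyl chain and a chain with a hydroxyl group. The two drawn molecules make up a single complex at the start and at the end.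

The forecaster was given the drawing, the kind of step, the method and a note on the starting form, and no number. The forecaster pictured H3 and H4 moving to the carbonyl in one concerted, asynchronous step, with the hydride leading and the proton following late at little separate cost. It reasoned that the electron-rich ring made the hydride a strong donor, while the sulfonyl group acidified the nitrogen proton and stabilised the amido form, and both effects pointed to a low barrier. It judged the ketone an ordinary dialkyl type, with no conjugation to lose and only moderate electrophilicity at C6. The remote hydroxyl, it thought, could hydrogen bond to the carbonyl or a sulfonyl oxygen and stabilise start and saddle alike. With a pre-bound start, it settled on a low figure. It judged that the bonds formed and lost nearly offset each other, which left the step slightly uphill with the product alcohol still held near the metal. At the saddle it pictured C6-H3 still well stretched and Ir3-H3 only modestly lengthened.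

Now I open the calculation. OrbMol v2 aims to copy ωB97M-V/def2-TZVPD, and a small network trained at that level on like steps corrected the electronic energies. Zero-point energy is not part of the electronic energies, and a hydrogen moves in this step. Counting starts at the first minimum, in gas-phase electronic energy. I find a saddle point 25.4 kcal/mol above the start. The start is one located arrangement of the partners, in one conformer, which need not be the lowest. For the barrier the forecast was 9.0 kcal/mol, 16.4 kcal/mol too low. The end lies 3.2 kcal/mol above the start. On the end minus the start the forecaster named 2.0 kcal/mol, which is 1.2 kcal/mol too low. That leaves 22.2 kcal/mol for the reverse step. The other steps of the cycle were not calculated. I turn to the geometry. At the saddle point the hydride lies nearer to carbon than to the metal but still bridges both, and the proton is on the move. In the starting form Ir3-H3 is 1.58 Å, at the top of the barrier 1.90 Å. The guess of 1.72 Å for Ir3-H3 in the transition structure proved 0.18 Å too short. At the top of the barrier C6-H3 is 1.26 Å, in the final form 1.10 Å. The guess for C6-H3 at the saddle point, 1.60 Å, was 0.34 Å too long. The angle Ir3-H3-C6 measures 153° at the top of the barrier. In the starting form N4-H4 is 1.02 Å, at the top of the barrier 1.19 Å. The saddle-point length of O1-H4 is left out, as the method fixes it less well. O1-H4 is 0.97 Å in the final form. O1-C6 stands at 1.32 Å at the top of the barrier, against 1.22 Å in the starting form and 1.42 Å in the final form. I check the remaining bonds. Ir3-N4 moves from 2.16 Å through 2.10 Å at the top of the barrier to 1.93 Å. At the top of the barrier Ir3-N7 measures 2.12 Å; it is 2.13 Å in the starting form and 2.05 Å in the final form.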